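The forecaster thought of the charges the moment it saw the drawing: `[O-:3][C@@](OCC(F)(F)F)(C1=NO[C@H]([C@H]1C[C@@H](C(O)=O)N)C)[NH+:1]1CCCC1.[nH:9]1[c:6](cccc1)=[O:8]>>[C@@H](C[C@H]1C(=NO[C@H]1C)[C@](OCC(F)(F)F)([OH:3])[N:1]1CCCC1)(N)C(=O)O.[OH:8][c:6]1[n:9]cccc1`.

The change drawn is a proton relay by way of 2-pyridone that turns a zwitterionic tetrahedral adduct into the neutral one.

I read the drawing myself. In the substrate, N1 carries H1 and a positive charge. O3 carries a negative charge. Both atoms sit on one carbon. The pyridone holds H9 on N9 and has O8 on C6. Two bonds form, O3-H9 and H1-O8. Two bonds break, N1-H1 and N9-H9.

I stay with the forecaster's line of thought for now. The forecaster reasoned that this pair of charges would be very high in energy in the gas phase. It thought the pull of the trifluoroethoxy group would give only slight relief. The forecaster pictured the pyridone as a shuttle that serves both sides at once. It expected O3 to be a strong base. It thought N9-H9 fairly acidic, and it expected H9 to move with almost no resistance. The forecaster expected H9 to sit nearer O3 than N9 at the transition state. It expected that distance to be longer than a normal bond. It argued that O8 would gain basicity as N9 lost its proton. It reasoned that the ammonium proton would transfer late, and it expected only a moderate stretch of N1-H1. It reasoned that zero-point loss in the transferring modes would reduce whatever barrier remained.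

I write that down and open the calculation.

Energies and structures were produced by OrbMol v2, a neural network potential. The measure is gas-phase free energy (1 atm, 298 K, low modes treated after Grimme), from the starting minimum; at the reactant end the molecules lie together as one complex.

I ask about the height. The calculation finds a barrier that comes to 1.6 kcal/mol. The blind forecast of 2.5 kcal/mol for the barrier turned out 0.9 kcal/mol too high. I also write down a reaction energy that comes to -0.4 kcal/mol between the two end minima, with the products still together as one complex. The start is one located arrangement of the partners, in one conformer, which need not be the lowest.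

Now the bonds. The Wiberg bond orders come from GFN2-xTB. Around H9 I read O3-H9 with a bond order of 0.50 at the transition state and N9-H9 with a bond order of 0.37. Around H1 I read N1-H1 with a bond order of 0.71 and H1-O8 with a bond order of 0.18. On the ring of the pyridone I note O8-C6 with a bond order of 1.38.

Now the lengths, one proton at a time. For H9 I take an N9-H9 distance of 1.05 Å at the start of the path and an N9-H9 distance of 1.35 Å in the transition state. On the oxygen side I set an O3-H9 distance of 1.00 Å at the path's end beside O3-H9 at 1.16 Å at the saddle point. The guess of 1.20 Å for O3-H9 came out 0.04 Å too long.

Then H1. The optimised structures have H1-O8 at 1.01 Å at the path's product end and an H1-O8 distance of 1.50 Å at the transition state. On the nitrogen side I set an N1-H1 distance of 1.04 Å at the path's start beside N1-H1 measuring 1.09 Å at the saddle. The guess of 1.15 Å for N1-H1 came out 0.06 Å too long. The potential imitates ωB97M-V/def2-TZVPD. To agree with DFT on similar steps, the energy of the saddle point was lowered by three tenths of a kcal/mol.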